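The question: which bonds change in the step `c1cc([C:7]2=[CH:5][CH2:8]O[CH2:6]2)co1>>c1cc(-[c:7]2[cH:5][cH:8]o[cH:6]2)co1.[H][H]`, and how high is its barrier?

The reactant `[CH:5]1=[C:7](c2ccoc2)[CH2:6]O[CH2:8]1` is a five-membered ring that holds one oxygen atom and one carbon-carbon double bond, and a furyl group sits on C7, one end of that double bond. The other end of the double bond, C5, bears one hydrogen and is bonded to C8. C8 and C6 are the two methylene carbons of the ring, and each of them is bonded to the ring oxygen. C6 is also bonded to C7. The furyl group therefore sits next to one methylene carbon, and the hydrogen-bearing C5 sits next to the other. Read around the ring, the chain C8, C5, C7, C6 has the double bond in its middle and a methylene carbon at each end, and the oxygen links those two ends.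

The products are `c1cc(-[c:7]2[cH:5][cH:8]o[cH:6]2)co1`, two furan rings joined by one carbon-carbon bond, and `[H][H]`, dihydrogen. Each methylene carbon gives up one hydrogen: H8 comes from C8 and H6 comes from C6. Two bonds to hydrogen break, C8-H8 and H6-C6, and one new bond forms, H6-H8. Inside the ring, C6-C7 rises to a double bond and C5-C8 rises to a double bond. C7-C5 drops to a single bond. The ring oxygen keeps its bonds to both methylene carbons, and the furyl group stays on C7. All six changes belong to the same step as drawn.

How high is the barrier of this step?

Energies are electronic, at B3LYP-D3(BJ)/def2-SVP; the barrier is counted from the minimum at the reactant end of the path; each number in a solvent rests on single points at the gas-phase geometries and is set against the gas phase; 0.5 kcal/mol or less counts as about the same.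

The calculation finds a barrier of 51.2 kcal/mol in the gas phase for this step.

For acetonitrile, the conductor-like model leaves the barrier unchanged to the tenth of a kcal/mol; SMD raises it by 0.1 kcal/mol: both count as about the same as in the gas phase.

For toluene, the conductor-like model leaves the barrier unchanged to the tenth of a kcal/mol; SMD raises it by 0.4 kcal/mol: both count as about the same as in the gas phase.

In the conductor-like model the barrier comes out about the same in acetonitrile and in toluene: 0.0 kcal/mol apart.

Charges are IAO charges.

The named atoms are the four ring carbons C8, C5, C6 and C7 of the reactant as drawn, with H8 and H6 on the two methylene carbons; at them C8-H8 and H6-C6 break, H6-H8 forms, C6-C7 and C5-C8 rise to double bonds, and C7-C5 drops to a single bond.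

The named atoms bear 0.23 e less charge, whatever its sign, at the transition state than at the reactant end of the path.

In every 100 steps computed alike whose named atoms bear over 0.10 e less charge, signs aside, at the transition state, acetonitrile in the conductor-like model lowers the barrier in 31, raises it in 33 and leaves it about the same in 36: this step belongs to the 36 with about the same barrier; in SMD acetonitrile leaves this step's barrier about the same.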